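In `[O:5]=[CH2:8].C[CH:4](O)[NH2:6]>>[OH:5][CH3:8].[H]/[N:6]=[C:4](\C)O`, the bonds that have to be made are C8-H4 and O5-H6, and the bonds that have to be broken are H4-C4 and H6-N6. This step is classed by the bonds that change in it: a carbon-hydrogen bond forms, a hydrogen-oxygen bond forms, a carbon-hydrogen bond breaks, a hydrogen-nitrogen bond breaks, a carbon-nitrogen single bond becomes a double bond and a carbon-oxygen double bond becomes a single bond; the other members are steps that start from two molecules, taken from a public data set and computed anew, that share this pattern. The class takes in which changing bonds share an atom and leaves out all else in a structure; in size the members go up to 9 non-hydrogen atoms. The two molecules are formaldehyde, `[CH2:8]=[O:5]`, with C8 as its methylene carbon and O5 as its carbonyl oxygen, and an aminoalcohol, `C[CH:4]([NH2:6])O`. In the aminoalcohol, C4 carries a methyl group, a hydroxyl group, the hydrogen H4 and the amino nitrogen N6, and N6 carries H6 and a second hydrogen. Each of H4 and H6 passes between the two molecules: carbon to carbon for H4, nitrogen to oxygen for H6. At the saddle point the reacting atoms C4, H4, C8, O5, H6 and N6 form a ring of six atoms. C8-O5 drops to a single bond and C4-N6 rises to a double bond. The products are methanol, `[CH3:8][OH:5]`, with C8 now bearing the former H4 and O5 bearing the former H6, and ethanimidic acid, `[H]/[N:6]=[C:4](\C)O`, in which C4 bears no hydrogen and N6 bears one. Counted from the separated molecules: electronic energies, gas phase, geometries from B3LYP-D3(BJ)/def2-SVP throughout. From B3LYP-D3(BJ)/def2-SVP to ωB97M-V/def2-TZVP this step's barrier goes from 16.7 kcal/mol to 26.1 kcal/mol: by +9.4 kcal/mol. Of its class 47 steps are computed alike: for them that move has a median of +9.7 kcal/mol, and eight of ten lie between +8.6 kcal/mol and +10.5 kcal/mol: this step lies inside that span. The barrier at B3LYP-D3(BJ)/def2-SVP with the class's median added came within 1.1 kcal/mol of the barrier at ωB97M-V/def2-TZVP in eight of ten or more of these steps: allow for as much on a next step of the class. Taken as it is, this step's barrier at B3LYP-D3(BJ)/def2-SVP misses the one at ωB97M-V/def2-TZVP by 9.4 kcal/mol; once the median is added the distance is 0.3 kcal/mol (the sum: 26.4 kcal/mol): within the allowance. This step belongs to the 47 steps counted.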